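The ring of reacting atoms at the saddle point of `[CH:3]#[N+:6][NH-:7].CC(=O)O[C:5]1=[CH:4]CCC1>>CC(=O)O[C@:5]12CCC[C@H:4]1[NH:7][N:6]=[CH:3]2` has five members: C3, N6 and N7 from one partner, C4 and C5 from the other. In `[CH:3]#[N+:6][NH-:7]` C3 carries one hydrogen and a triple bond to N6; N6 bears a formal positive charge; N7 carries one hydrogen and a formal negative charge. The ends of this three-atom chain are C3 and N7, and the new bonds start from them. The other partner, `CC(=O)O[C:5]1=[CH:4]CCC1`, is a five-membered carbon ring with one double bond, C5-C4. C5 carries the acetoxy group through its oxygen, and C4 carries one hydrogen; the remaining three ring atoms are methylene groups and take no part. Each end of the chain has to meet one carbon of the double bond, and two orientations are possible. The product `CC(=O)O[C@:5]12CCC[C@H:4]1[NH:7][N:6]=[CH:3]2` has C3 bonded to C5, the carbon with the acetoxy group, and N7 bonded to C4. C3-C5 forms and N7-C4 forms in the same step. C5-C4 drops to a single bond, and C3-N6 is drawn double in the product. The product holds a new five-membered ring of carbon and nitrogen atoms, fused to the carbon ring along the shared C5-C4. N6 and N7 stay joined, and the formal charges on them are absent from the product as drawn. N7 keeps its hydrogen and the acetoxy group stays on C5, so nothing is lost from either partner: the product holds every atom of both. C4 and C5 become stereocentres. How high is the saddle point of this ring closure? Energies are electronic, at B3LYP-D3(BJ)/def2-SVP; the barrier is counted from the complex of the two partners; each number in a solvent rests on single points at the gas-phase geometries and is set against the gas phase; 0.5 kcal/mol or less counts as about the same. For this step the calculation finds a barrier of 14.3 kcal/mol in the gas phase. Acetonitrile raises the barrier by 0.4 kcal/mol in the conductor-like model and raises it by 0.3 kcal/mol in SMD: both count as about the same as in the gas phase. Toluene raises the barrier by 0.2 kcal/mol in the conductor-like model and leaves it unchanged to the tenth of a kcal/mol in SMD: both count as about the same as in the gas phase. Between the two solvents in the conductor-like model the barrier differs by 0.2 kcal/mol, which counts as about the same. By charge is meant the IAO charge. The labelled atoms are C3, N6 and N7 of the three-atom chain and C4 and C5 of the double bond; at them C3-C5 and N7-C4 form, C5-C4 drops to a single bond, and C3-N6 goes from triple to double as drawn. The labelled atoms bear 0.27 e less charge, whatever its sign, at the transition state than at the reactant end of the path. Take 100 steps computed alike whose labelled atoms bear over 0.10 e less charge, signs aside, at the transition state: acetonitrile in the conductor-like model lowers the barrier in 31 of them, leaves it about the same in 36 and raises it in 33; this step is among the 36 with about the same barrier; in SMD acetonitrile leaves this step's barrier about the same.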